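Student: What has to happen to get from left to right in `COC(=O)C1CC[C:8](=[O+:6][O-:2])CC1>>COC(=O)C1CC[C:8]2(CC1)[O:6][O:2]2`?

Tutor: Let's begin with the drawing. The carbocycle has six members, and an ester group hangs on one of its carbons. C8 is the ring carbon opposite that position. It carries no hydrogen: its neighbours are two ring methylene groups and O6. O6 bears a formal positive charge and is double-bonded to C8. O2 is the terminal oxygen, bonded to O6 and bearing a formal negative charge.

The step drawn here, read from left to right, is a closure of a carbonyl oxide to a dioxirane.

Now the bookkeeping. C8-O2 forms. C8-O6 drops to a single bond. The link between the two oxygens stays in place, and the product carries no formal charges. The new ring has three members, and the ester group stands well outside the bond changes as drawn.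

So there are questions to ask. Does anything intervene on the way across? How far has the new bond come at the transition state? What happens to the charges on its two atoms? And how high is the climb?

The path runs in one stage. The optimised saddle point has C8-O2 at 2.02 Å at the transition state, set against C8-O2 at 1.40 Å at the product end of the path.

For the next numbers, the charges are IAO charges and the bond orders are of Wiberg's kind, in the IAO basis, at B3LYP-D3(BJ)/def2-SVP. The saddle point carries C8-O2 with a bond order of 0.35 at the transition state and C8-O6 with a bond order of 1.35. C8-O2 stands at 7% of its change in bond order. The saddle point is early.

Next, the charges on the two atoms of the new bond. The reactant has C8 with a charge of 0.29 e at the reactant end of the path and O2 with a charge of -0.46 e. The saddle point has C8 with a charge of 0.43 e at the transition state and O2 with a charge of -0.44 e.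

That leaves the energy. Energies are given in electronic energy at ωB97M-V/def2-TZVP//B3LYP-D3(BJ)/def2-SVP in the gas phase and a barrier is counted from the reactant at its lowest located minimum, unless something else is named. The climb comes out as a 19.3 kcal/mol barrier in electronic energy above the reactant at its lowest located minimum at ωB97M-V/def2-TZVP//B3LYP-D3(BJ)/def2-SVP in the gas phase.

And where does the step end? The closed ring lies at a reaction energy of -25.8 kcal/mol in electronic energy between the reactant and the product, each at its lowest located minimum at ωB97M-V/def2-TZVP//B3LYP-D3(BJ)/def2-SVP in the gas phase.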